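Which bonds between the labelled atoms change in the step `O=[c:7]1[o:4][c:3](-c2ccccc2)[n:1][n:8]1C(F)(F)F>>O=[C:7]=[O:4].FC(F)(F)[N-:8][N+:1]#[C:3]c1ccccc1`, and what do the count of molecules and the step's class say of its reaction energy? A phenyl group sits on C3, a trifluoromethyl group sits on N8, and C7 carries a carbonyl oxygen outside the ring. The step drawn here, read from left to right, is a loss of carbon dioxide from a 1,3,4-oxadiazol-2(3H)-one to a nitrile imine. The reactant `O=[c:7]1[o:4][c:3](-c2ccccc2)[n:1][n:8]1C(F)(F)F` is one neutral molecule with a five-membered ring whose atoms are, in sequence, C7, O4, C3, N1 and N8, with N8 bonded back to C7. Two bonds of that ring break: C3-O4 and N8-C7. These two bonds share no atom, and the ring is cut into a fragment of two ring atoms, C7 and O4, and a fragment of three ring atoms, C3, N1 and N8. No new bond joins atoms that are unbonded in the reactant. C7 and O4, with the carbonyl oxygen on C7, make up one product, carbon dioxide `O=[C:7]=[O:4]`. In this molecule C7-O4 rises to a double bond, and O4, a ring member bonded to two carbons in the reactant, is a terminal atom. The other fragment is the nitrile imine `FC(F)(F)[N-:8][N+:1]#[C:3]c1ccccc1`, an open chain. C3-N1 is drawn there as a triple bond. N1 bears a positive formal charge and N8 a negative one, and the two charges cancel in this neutral molecule. Energies, geometries and harmonic frequencies alike come from B3LYP-D3(BJ)/def2-SVP, gas phase; the two reaction energies told here are taken between the separate, relaxed molecules of the two sides, as the product side's energy less the reactant side's; in this class one molecule becomes two; free energies are for ideal gases at 298.15 K, each species at 1 atm. This step has an electronic reaction energy of 35.8 kcal/mol; in free energy it stands at 19.5 kcal/mol: a correction of -16.3 kcal/mol. -14.0 kcal/mol is the entropy term by itself: splitting one molecule into two trades vibration for translation and rotation; beside the entropy term stands -2.3 kcal/mol of zero-point energy and thermal enthalpy. Over all 8,144 computed steps in which one molecule becomes two, whatever their class, none larger than 24 non-hydrogen atoms, the corrections have their median at -15.1 kcal/mol; -17.1 kcal/mol to -13.3 kcal/mol holds four in five; so a step of no known class is estimated by its electronic reaction energy less 15.1 kcal/mol, with 2.0 kcal/mol as the margin. That margin comes from the steps counted, most of which lose a small molecule, and does not hold for every class: many steps that split a molecule take off about 18 kcal/mol. Counting this class alone, 111 steps give a median correction of -16.4 kcal/mol, four in five between -16.9 kcal/mol and -15.7 kcal/mol; the step told here stands inside that range. The finer rule puts the reaction energy in free energy of a further step of the class at its electronic reaction energy less 16.4 kcal/mol, margin 0.7 kcal/mol, that range's farthest reach from its median; what the margin covers is the correction's spread, not the error of a reaction energy. Worked on this step, the rule by the count of molecules gives 20.7 kcal/mol; computed: 19.5 kcal/mol; 1.2 kcal/mol apart, inside the count's margin of 2.0 kcal/mol. The class's rule on this step: 35.8 kcal/mol less 16.4 kcal/mol gives 19.4 kcal/mol, 0.1 kcal/mol from the computed 19.5 kcal/mol, inside the class's margin of 0.7 kcal/mol; here the class's rule comes nearer.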